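In the step `[CH2:1]=[S+:9][O-:5].C/[CH:3]=[CH:2]\C(F)(F)F>>C[C@H:3]1[CH2:1][S:9][O:5][C@H:2]1C(F)(F)F`, which bonds are new on the product side, which are gone, and what sits at the reacting atoms?

On the left, the alkene `C/[CH:3]=[CH:2]\C(F)(F)F` carries a methyl group on C3 and a trifluoromethyl group on C2, the two groups cis across its double bond, and each of these two carbons bears one hydrogen. Its partner, the sulfine `[CH2:1]=[S+:9][O-:5]`, has a methylene end at C1, doubly bonded to S9, which bears the formal positive charge and is joined to O5, which bears the formal negative charge.

The step drawn here, read from left to right, is a 1,3-dipolar cycloaddition of a sulfine (a thiocarbonyl oxide) to an alkene.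

On the right stands one molecule, `C[C@H:3]1[CH2:1][S:9][O:5][C@H:2]1C(F)(F)F`, with no formal charge on any atom. C1-C3 is a new bond, joining the methylene carbon of the sulfine to the alkene carbon with the methyl group. O5-C2 is the second new bond, joining the oxygen to the alkene carbon with the trifluoromethyl group. C1-S9 drops to a single bond, and C3-C2 drops to a single bond. The product ring has five atoms: C3, C1, S9, O5 and C2. C3 and C2 are stereocentres as drawn.

One set of geometries, optimised at B3LYP-D3(BJ)/def2-SVP, serves both levels; each reaction energy is taken between the separate, relaxed molecules of the two sides; electronic energies in the gas phase are used throughout. At B3LYP-D3(BJ)/def2-SVP this step's reaction energy is -45.8 kcal/mol; at B3LYP-D3(BJ)/def2-TZVP it is -26.4 kcal/mol: the reaction energy shifts by +19.4 kcal/mol. Among the 512 steps counted for this class, shifts run from +17.3 kcal/mol to +19.8 kcal/mol in eight cases of ten, with a median of +18.3 kcal/mol; among those counted, this step lies inside that span. On a further step of the class, add 18.3 kcal/mol to the value at B3LYP-D3(BJ)/def2-SVP, and the result estimates its reaction energy at B3LYP-D3(BJ)/def2-TZVP, usually to within 1.5 kcal/mol, that span's farthest reach from its median; the margin tells how well the one level can stand in for the other in this class, not how accurate either is. For this step the rule yields -45.8 kcal/mol plus 18.3 kcal/mol, that is -27.5 kcal/mol, against -26.4 kcal/mol at B3LYP-D3(BJ)/def2-TZVP, a gap of 1.1 kcal/mol, inside the margin.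

How often such an estimate holds was counted on some computed cases of the class; for further cases it may hold less often.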